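At the reactant end of the path two partners stand side by side, and the step as drawn reads `[BH3-:4][NH3+:3].C[C:7](C)=[N:9]c1cccc(Cl)c1>>[BH2:4][NH2:3].C[CH:7](C)[NH:9]c1cccc(Cl)c1`. As drawn, from left to right, this step is a transfer of two hydrogens from an amine borane to an imine.

The left partner, `[BH3-:4][NH3+:3]`, joins boron and nitrogen in the single bond B4-N3. B4 carries three hydrogens and a formal negative charge, and N3 carries three hydrogens and a formal positive charge. Among these hydrogens, the two that move are called H4 on B4 and H3 on N3. The right partner, `C[C:7](C)=[N:9]c1cccc(Cl)c1`, has a double bond between C7 and N9. C7 bears two methyl groups, and N9 bears a benzene ring with one chlorine on it.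

Reading across the arrow, H3 goes to N9 and H4 goes to C7. Two bonds form, H3-N9 and H4-C7, and two break, H3-N3 and B4-H4. C7-N9 drops to a single bond. That leaves N9 with the ring, C7 and the former H3, and it leaves C7 with two methyl groups, N9 and the former H4. On the other side, B4 and N3 each keep two hydrogens and carry no formal charge. The ring and the chlorine hold no bond that changes.

Throughout, energies are given in electronic energy at B3LYP-D3(BJ)/def2-SVP in the gas phase, unless something else is named, and a barrier is counted from the complex of the two partners. Likewise, the charges are IAO charges and the bond orders are of Wiberg's kind, in the IAO basis.

The atoms to watch are H3, between N3 and N9, and H4, between B4 and C7. Where do they stand on the climb? 24% into the stretch of the path in which the bonds change, the electronic energy at B3LYP-D3(BJ)/def2-SVP in the gas phase stands at 15.4 kcal/mol above the complex of the two partners; H3-N9 is 1.54 Å long (bond order 0.20), H4-C7 is 1.74 Å long (0.14), H3-N3 is 1.08 Å long (0.69), B4-H4 is 1.24 Å long (0.80).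

Where on the path does the transition state lie? The transition state comes at 36% of the stretch of the path in which the bonds change.

How far have the bond changes come there? Judged by how far the bond changes have come at the transition state, 39% on average (under 40% early, over 60% late), the transition state is early; the per cent of the stretch says where it lies on the way, which is another measure.

How high is that saddle point? It stands at a barrier of 19.6 kcal/mol in electronic energy above the complex of the two partners at B3LYP-D3(BJ)/def2-SVP in the gas phase. On the same geometry, the calculation also finds a barrier of 23.8 kcal/mol in electronic energy above the complex of the two partners at ωB97M-V/def2-TZVP//B3LYP-D3(BJ)/def2-SVP in the gas phase. The path has a single stage.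

Past the saddle point, what lengths do H3-N3 and B4-H4 reach, and what lengths do the new bonds at N9 and C7 take? 73% into the stretch of the path in which the bonds change, the electronic energy at B3LYP-D3(BJ)/def2-SVP in the gas phase stands at 2.8 kcal/mol below the complex of the two partners; H3-N9 is 1.02 Å long (bond order 0.85), H4-C7 is 1.13 Å long (0.80), H3-N3 is 1.95 Å long (0.06), B4-H4 is 1.72 Å long (0.13).

The point at 73% of that stretch is not the path's end: its energy stands 18.1 kcal/mol above the minimum at the product end of the path. The calculation gives a reaction energy in electronic energy between the minima at the two ends of the path at B3LYP-D3(BJ)/def2-SVP in the gas phase that comes to -20.9 kcal/mol.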